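`c1cc(C(/C=[C:6](\[OH:1])[C:3](=[O:4])[NH:2][c:5]2sccn2)=O)ccc1Cl`

Begin with what stays the same on both sides of this step: every bond, the chlorophenyl ketone, the enol carbon C6 with its hydroxyl O1, and the thiazole ring on N2.

`c1cc(C(/C=[C:6](\[OH:1])[C:3](=[O:4])[NH:2][c:5]2sccn2)=O)ccc1Cl`

Your eye goes to C3-N2, the link from the carbonyl carbon C3 to N2, with O4 at one end and H2 and C5 at the other. What moves here? The step is a rotation around the carbon-nitrogen bond in an N-aryl amide. H2 and C5 trade places: H2 is on the side of O4 in the form it leaves, C5 in the form it reaches. Behind energies and coordinates stands OrbMol v2, a neural network potential.

A forecast came first, from a forecaster given the structures, the kind of step and a remark on the starting form, and no number. The forecaster saw an unusual amide at the start, with H2 beside O4 and the ring pushed toward C6, and judged the end favoured: H2 could reach O1, the ring sulfur could sit against O4, and the clash between ring and enol side would vanish. The hydroxyl on O1 might help the start by reaching toward the thiazole nitrogen, the forecaster reasoned, but it preferred its neighbouring ketone, and that help seemed limited. The barrier, in this thinking, came from breaking the donation of the nitrogen lone pair into the carbonyl at C3. The electron-poor thiazole competed for that pair and weakened the partial double bond, while the electron-poor acyl carbon pulled the other way and offset part of the gain. Starting from the upper form with such a ring, the forecaster placed the climb well under that of an ordinary secondary amide. At the saddle the pair was to stand perpendicular to the carbonyl system, leaving C3-N2 almost a single bond.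

Now turn to the calculation. The zero is the starting form, in gas-phase electronic energy, unless noted. The path makes a climb of 12.6 kcal/mol in electronic energy to the saddle point and carries a barrier of 12.3 kcal/mol in free energy (298 K, one atmosphere, Grimme's treatment of low modes). The path was traced from a single starting conformer. The forecast of 14.0 kcal/mol for the barrier in electronic energy came out 1.4 kcal/mol too high. Where does the path end? The end lies 10.6 kcal/mol below the start in electronic energy. In free energy at 298 K the end lies at -9.8 kcal/mol against the start. The guess of -4.0 kcal/mol for end minus start in electronic energy ended up 6.6 kcal/mol too high. That leaves a return barrier of 23.2 kcal/mol in electronic energy. OrbMol v2 was fitted to ωB97M-V/def2-TZVPD.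

What happens at the axis itself? At the saddle point C3-N2 reads 1.43 Å; it is 1.37 Å in the form it leaves and 1.36 Å in the form it reaches. The forecast of 1.43 Å for the axis at the transition state met the computed value. And how do the two groups on N2 travel? The torsion O4-C3-N2-H2 goes from about 10° in the form it leaves to 69° at the saddle and to about 180° in the form it reaches. At the saddle point the torsion O4-C3-N2-C5 comes to -64°; it is about -165° in the form it leaves and about 0° in the form it reaches. At the transition state H2 and C5 straddle the carbonyl plane and lean toward O4. The sum of the three bond angles at N2 is 360° in the form it leaves, about 345° at the saddle and 360° in the form it reaches.

Does anything else turn? The group joined through C3-C6 turns as well. At the saddle point the twist about C3-C6 (zero when flat) comes to about 0°; it is about 50° in the form it leaves and about 0° in the form it reaches. C3-C6 is 1.51 Å at all three points. What of the contact the forecaster wanted for H2? H2···O1 is 3.7 Å in the form it leaves, 3.3 Å at the transition state and 2.2 Å in the form it reaches. One last route remains for you to keep in mind. Only one of the two paths over the top was calculated.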